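Notes on this step, for later use. The reaction as drawn: `COC(=O)[C@@:3]12C[C@@H](C)[C@@H:9]([CH:2]=[CH:1]1)[O:6][C:5]2=O>>COC(=O)[C:3]1=[CH:1][CH:2]=[CH:9][C@H](C)C1.O=[C:5]=[O:6]`. C3 is a quaternary ring carbon: it carries the ester group, the lactone carbonyl carbon C5, the alkene carbon C1 and a ring methylene. C9 carries the lactone oxygen O6, the alkene carbon C2, a hydrogen and the ring carbon that bears the methyl group. Three two-atom bridges join C3 and C9: C5 with O6, C1 with C2, and the methylene with the methyl-bearing carbon.

As drawn, from left to right, this step is a retro-Diels-Alder loss of carbon dioxide from the bicyclic adduct of a 2-pyrone and an alkene.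

Reading the two sides: C3-C5 and C9-O6 break, and C5 leaves with O6 as carbon dioxide. C3-C1 rises to a double bond, C2-C9 rises to a double bond, and C1-C2 drops to a single bond. O6-C5 rises to a double bond. The ring that remains has six atoms, with the ester group still on C3.

How high is the saddle point of this step, and how far does that number differ from level to level? What reaction energy goes with each level?

The saddle point and the minima on both sides were optimised at B3LYP-D3(BJ)/def2-SVP, in the gas phase. Every other level here is a single point on those structures. Here the level is B3LYP-D3(BJ)/def2-SVP in the gas phase, energies are told in electronic energy and a barrier is measured from the reactant at its lowest located minimum, save where something else is named.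

The reference value is a barrier of 29.0 kcal/mol above the reactant at its lowest located minimum, in electronic energy at B3LYP-D3(BJ)/def2-SVP in the gas phase. Changing only the basis set, the calculation has a barrier of 28.3 kcal/mol above the reactant at its lowest located minimum, in electronic energy at B3LYP-D3(BJ)/6-31G(d)//B3LYP-D3(BJ)/def2-SVP in the gas phase. A second change of basis set brings a barrier of 26.7 kcal/mol above the reactant at its lowest located minimum, in electronic energy at B3LYP-D3(BJ)/def2-TZVP//B3LYP-D3(BJ)/def2-SVP in the gas phase. Next in the row of names stands a barrier of 28.6 kcal/mol above the reactant at its lowest located minimum, in electronic energy at B3LYP/6-31G(d)//B3LYP-D3(BJ)/def2-SVP in the gas phase. Two levels with other functionals remain: a barrier of 34.3 kcal/mol above the reactant at its lowest located minimum, in electronic energy at PBE0-D3(BJ)/def2-SVP//B3LYP-D3(BJ)/def2-SVP in the gas phase, and a barrier of 34.2 kcal/mol above the reactant at its lowest located minimum, in electronic energy at ωB97X-D/def2-TZVP//B3LYP-D3(BJ)/def2-SVP in the gas phase.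

Now the reaction energies, in the same order of levels. The reference value is a reaction energy of -8.4 kcal/mol between the separate, relaxed molecules of the two sides, in electronic energy at B3LYP-D3(BJ)/def2-SVP in the gas phase. The two changes of basis set bring a reaction energy of -7.7 kcal/mol between the separate, relaxed molecules of the two sides, in electronic energy at B3LYP-D3(BJ)/6-31G(d)//B3LYP-D3(BJ)/def2-SVP in the gas phase, and a reaction energy of -15.4 kcal/mol between the separate, relaxed molecules of the two sides, in electronic energy at B3LYP-D3(BJ)/def2-TZVP//B3LYP-D3(BJ)/def2-SVP in the gas phase. Next stands a reaction energy of -14.2 kcal/mol between the separate, relaxed molecules of the two sides, in electronic energy at B3LYP/6-31G(d)//B3LYP-D3(BJ)/def2-SVP in the gas phase. The remaining two are a reaction energy of -1.2 kcal/mol between the separate, relaxed molecules of the two sides, in electronic energy at PBE0-D3(BJ)/def2-SVP//B3LYP-D3(BJ)/def2-SVP in the gas phase, and a reaction energy of -11.0 kcal/mol between the separate, relaxed molecules of the two sides, in electronic energy at ωB97X-D/def2-TZVP//B3LYP-D3(BJ)/def2-SVP in the gas phase.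

Last, each barrier against the reference, level by level. For the first change of basis set, set against B3LYP-D3(BJ)/def2-SVP, B3LYP-D3(BJ)/6-31G(d)//B3LYP-D3(BJ)/def2-SVP moves the barrier, counted from the reactant at its lowest located minimum, by 0.7 kcal/mol: the two values count as about the same; both barriers are in electronic energy in the gas phase. For the second, set against B3LYP-D3(BJ)/def2-SVP, B3LYP-D3(BJ)/def2-TZVP//B3LYP-D3(BJ)/def2-SVP lowers the barrier, counted from the reactant at its lowest located minimum, by 2.3 kcal/mol; both barriers are in electronic energy in the gas phase. Next in the row, set against B3LYP-D3(BJ)/def2-SVP, B3LYP/6-31G(d)//B3LYP-D3(BJ)/def2-SVP moves the barrier, counted from the reactant at its lowest located minimum, by 0.4 kcal/mol: the two values count as about the same; both barriers are in electronic energy in the gas phase. For the two other functionals, set against B3LYP-D3(BJ)/def2-SVP, PBE0-D3(BJ)/def2-SVP//B3LYP-D3(BJ)/def2-SVP raises the barrier, counted from the reactant at its lowest located minimum, by 5.3 kcal/mol; both barriers are in electronic energy in the gas phase, and set against B3LYP-D3(BJ)/def2-SVP, ωB97X-D/def2-TZVP//B3LYP-D3(BJ)/def2-SVP raises the barrier, counted from the reactant at its lowest located minimum, by 5.2 kcal/mol; both barriers are in electronic energy in the gas phase.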